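`CC[N-:4]/[N+:1](C)=[N:5]/C.FC[C:3]#[CH:7]>>CC[N:4]1[N:1](C)[N:5](C)[CH:7]=[C:3]1CF`

`C/[N:5]=[N+:1](\C)[N-:4]C.FC[C:3]#[CH:7]>>C[N:5]1[N:1](C)[N:4](C)[C:3](CF)=[CH:7]1`

One class holds both reactions shown: taken from left to right as drawn, either one is a 1,3-dipolar cycloaddition of an azimine to an alkyne.

The single change between the two structures is on N4: the ethyl member carries an ethyl group there, and the methyl member carries a methyl group. Each left-hand side holds two separate molecules. One is an azimine, a chain of three nitrogens, N4, N1 and N5, with a methyl group on N1 and another on N5; N4 is drawn with a negative charge, N1 with a positive charge, and N5-N1 is a double bond. The other is the same alkyne in both reactions, with hydrogen on C7 and a fluoromethyl group on C3. Each right-hand side is one molecule, a five-membered ring of N4, N1, N5, C7 and C3, with no formal charges. The ring has two bonds that the left-hand side lacks: N5-C7 and N4-C3. No bond is gone outright. N5-N1 drops to a single bond, and C7-C3, a triple bond on the left, is a double bond on the right. The changed group sits directly on N4, an atom of the new bond N4-C3, on both sides of each reaction; in the ring, N4 stands next to C3 and N1.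

Lower means more negative or less positive, and a lower member is named only where the two differ by more than 1.0 kcal/mol; the structures of reactants and products were optimised once, at B3LYP-D3(BJ)/def2-SVP, and both levels use them; either member's reaction energy is a difference between the separate, relaxed molecules of the two sides: right-hand side less left-hand side; what is compared throughout is the electronic reaction energy in the gas phase. At B3LYP-D3(BJ)/def2-SVP, -58.7 kcal/mol is computed as the reaction energy of the ethyl member, -57.4 kcal/mol as that of the methyl member; the ethyl member's reaction energy is the lower of the two, by 1.3 kcal/mol. At ωB97M-V/def2-TZVP the ethyl member shows a reaction energy of -57.3 kcal/mol, the methyl member one of -56.3 kcal/mol: too close to call, the difference being 1.0 kcal/mol. The methyl member's reaction energy less the ethyl member's equals the energy of an exchange on paper, in which the methyl member's reaction runs forwards and the ethyl member's backwards. Between B3LYP-D3(BJ)/def2-SVP and ωB97M-V/def2-TZVP the shifts in reaction energy are +1.4 kcal/mol for the ethyl member, +1.1 kcal/mol for the methyl member; the difference reads +1.3 kcal/mol at B3LYP-D3(BJ)/def2-SVP and +1.0 kcal/mol at ωB97M-V/def2-TZVP and so changes by 0.3 kcal/mol. For this class the count runs over 570 pairs, which draw on 377 reactions: the median sizes are 1.6 kcal/mol for the shift of a reaction energy and 1.1 kcal/mol for the change of a difference; in eight pairs out of ten the change stays at 2.0 kcal/mol or less; of 447 pairs with a lower member at B3LYP-D3(BJ)/def2-SVP, that member is still the lower at ωB97M-V/def2-TZVP in 417, the other one in 1, and the call is too close in 29; that count includes this pair. For a pair of the class that was not counted, take the difference at ωB97M-V/def2-TZVP to be its value at B3LYP-D3(BJ)/def2-SVP: within 2.0 kcal/mol of that value eight times out of ten; the ranking is kept in 417 of 447 ranked pairs; one reaction energy alone shifts by 1.6 kcal/mol in the median, more than the 1.1 kcal/mol of a difference but short of double; the counts compare one setting with the other and give no verdict on either level. This pair's own difference changes by 0.3 kcal/mol between the two settings, within the rule's 2.0 kcal/mol; the ranking that can be given at B3LYP-D3(BJ)/def2-SVP, with the ethyl member lower, is too close to call at ωB97M-V/def2-TZVP.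

How often such an estimate holds was counted on some computed cases of the class; for further cases it may hold less often.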